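Start at the reactant end of the path, where every bond still stands as drawn: `[CH:9]#[N+:2][CH2-:5].Fc1cccc([C:1]#[CH:7])c1>>Fc1cccc([C:1]2=[CH:7][CH2:5][N:2]=[CH:9]2)c1`. The step drawn here, read from left to right, is a 1,3-dipolar cycloaddition of a nitrile ylide to an alkyne. Take nothing from that name alone and go to the atoms.

The first reactant, `[CH:9]#[N+:2][CH2-:5]`, is a chain of three heavy atoms. C9 carries one hydrogen and is joined by a triple bond to N2, which bears a formal positive charge. On its other side N2 is joined to C5, a methylene end with a formal negative charge. The second reactant, `[CH:7]#[C:1]c1cccc(F)c1`, is a terminal alkyne: C7 carries one hydrogen, and C1 carries the benzene ring with its fluorine in the meta position.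

What has to happen can be read from the drawn product, `Fc1cccc([C:1]2=[CH:7][CH2:5][N:2]=[CH:9]2)c1`. It holds a five-membered ring. The atoms of that ring are C1, C7, C5, N2 and C9, taken in turn. C9 and C5 are the two ends of the chain, and C1 and C7 are the two alkyne carbons, so each end of the chain must bond to one alkyne carbon. Two bonds form, C9-C1 and C5-C7, and no bond breaks. C1-C7 and N2-C9 are each drawn triple on the left and double on the right. C5 keeps both of its hydrogens.

The drawing is silent on how high the path runs between its two ends, and on where the energy peaks. For that the calculation has to speak, and its terms come first.

Energies are given in electronic energy at B3LYP-D3(BJ)/def2-SVP in the gas phase, unless something else is named, and a barrier is counted from the complex of the two partners. Likewise, the bond orders are of Wiberg's kind, in the IAO basis and the charges are IAO charges.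

Where does the transition state lie? The transition state lies at 26% of the stretch of the path in which the bonds change. Which distances do C9-C1 and C5-C7 show near that place? 25% into the stretch of the path in which the bonds change, the electronic energy at B3LYP-D3(BJ)/def2-SVP in the gas phase stands at 11.6 kcal/mol above the complex of the two partners; C9-C1 is 2.54 Å long (bond order 0.16), C5-C7 is 2.40 Å long (0.23).

How high is the climb? The calculation gives a barrier in electronic energy above the complex of the two partners at B3LYP-D3(BJ)/def2-SVP in the gas phase that comes to 11.6 kcal/mol. Beside it stands a barrier in electronic energy above the complex of the two partners at ωB97M-V/def2-TZVP//B3LYP-D3(BJ)/def2-SVP in the gas phase that comes to 12.2 kcal/mol.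

How far have the forming bonds changed at the transition state, on a sceptic's strict count? The two forming bonds have made 20% of their change in bond order at the transition state, on average: by that measure (under 40% early, over 60% late) it is early; where it lies on the way, in per cent of the stretch, is another measure. The path runs in one stage.

What do C9-C1 and C5-C7 look like beyond the transition state? 50% into the stretch of the path in which the bonds change, the electronic energy at B3LYP-D3(BJ)/def2-SVP in the gas phase stands at 0.6 kcal/mol above the complex of the two partners; C9-C1 is 2.28 Å long (bond order 0.46), C5-C7 is 2.07 Å long (0.61). At 50% of that stretch the path is not yet at its end: the energy there lies 87.7 kcal/mol above the minimum at the product end of the path. For the whole step, the calculation finds a reaction energy in electronic energy between the minima at the two ends of the path at B3LYP-D3(BJ)/def2-SVP in the gas phase that comes to -87.1 kcal/mol.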